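`CO[C:4](=O)[C@@:3]1(C)[CH:7]=[CH:6][CH:1]=[C:9]1COC(C)=O`

A: One bond has to be made, C4-C9, and one has to be broken, C4-C3, in this step: `CO[C:4](=O)[C@@:3]1(C)[CH:7]=[CH:6][CH:1]=[C:9]1COC(C)=O>>CO[C:4](=O)[C@@:9]1(COC(C)=O)[C:3](C)=[CH:7][CH:6]=[CH:1]1`. The step drawn here, read from left to right, is a [1,5]-sigmatropic shift of an acyl group around a cyclopentadiene ring.

B: Read the ring out for me.

A: The ring has five carbons: C3, C7, C6, C1 and C9, with C3 and C9 as neighbours. On the left, C3 is a quaternary carbon that carries a methyl group and the ester carbon C4. C9 carries the acetoxymethyl group and has no hydrogen. C1, C6 and C7 each carry one hydrogen.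

B: Now the double bonds.

A: On the left they are drawn at C6-C7 and C9-C1. On the right, C9 is the saturated ring carbon, holding C4 and the acetoxymethyl group, and C3 carries the methyl group alone.

B: So the drawing moves the ring bonds too.

A: Yes. As drawn, C3-C7 and C1-C6 each rise to a double bond, while C6-C7 and C9-C1 each drop to a single bond.

B: The ester group travels whole, then: C4 keeps its two oxygens.

A: It does. The methyl group stays on C3 and the acetoxymethyl group stays on C9.

B: Set the terms for the numbers.

A: Energies are given in electronic energy at B3LYP-D3(BJ)/def2-SVP in the gas phase, unless something else is named, and a barrier is counted from the minimum at the reactant end of the path. Charges are IAO charges and bond orders are Wiberg bond orders in the IAO basis.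

B: Then look at C4 and its two partners in the changing bonds, C3 and C9.

A: At 3% of the stretch of the path in which the bonds change the electronic energy at B3LYP-D3(BJ)/def2-SVP in the gas phase is 7.6 kcal/mol above the minimum at the reactant end of the path, with C4-C9 at 2.26 Å (bond order 0.06), C4-C3 at 1.59 Å (0.85).

B: Where does the transition state lie?

A: The transition state comes at 45% of the stretch of the path in which the bonds change, and judged by how far the bond changes have come, the transition state is central. Along the path the bonds change in one stage.

B: How high is it?

A: The climb to it comes out as a 28.6 kcal/mol barrier in electronic energy above the minimum at the reactant end of the path at B3LYP-D3(BJ)/def2-SVP in the gas phase. Beside that number stands a 31.2 kcal/mol barrier in electronic energy above the minimum at the reactant end of the path at ωB97M-V/def2-TZVP//B3LYP-D3(BJ)/def2-SVP in the gas phase.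

B: Past the transition state, how do C4-C9 and C4-C3 stand?

A: At 99% of the stretch of the path in which the bonds change the electronic energy at B3LYP-D3(BJ)/def2-SVP in the gas phase is 6.6 kcal/mol above the minimum at the reactant end of the path, with C4-C9 at 1.56 Å (bond order 0.87), C4-C3 at 2.31 Å (0.05). The point at 99% of that stretch is not the path's end: its energy stands 8.9 kcal/mol above the minimum at the product end of the path. For the step as drawn, the calculation finds a -2.3 kcal/mol reaction energy in electronic energy between the minima at the two ends of the path at B3LYP-D3(BJ)/def2-SVP in the gas phase.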